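Groups at the reacting atoms, straight off the drawing: `C/[C:6]([CH3:8])=[CH:1]/[CH:7]=[N:2]/c1ccccc1>>C[C:6](=[CH2:8])/[CH:1]=[CH:7]\[NH:2]c1ccccc1`. As drawn, from left to right, this step is a [1,5] sigmatropic shift of hydrogen from a methyl group, cis to the imine carbon and facing the lone pair of nitrogen, to the nitrogen of a 1-azadiene, giving a dienamine. Left side first. C6 carries two methyl groups, and one of them is C8, which holds H8 among its three hydrogens. C6 is double-bonded to C1, a carbon with a single hydrogen. C1 is joined to C7, the imine carbon, which also has a single hydrogen. C7 is double-bonded to N2, and N2 has a phenyl group as its only substituent, with no hydrogen on it. On the right side, C8 is a methylene end on C6, beside the other methyl group. N2 now bears the former H8 and the phenyl group, and the chain runs from that nitrogen through C7 and C1 to C6. C6 and N2 are drawn cis across C1-C7. H8-N2 is the new bond on the product side, and H8-C8 is gone: one bond forms, one breaks, and H8 passes from C8 to N2. C8-C6 rises to a double bond. C6-C1 drops to a single bond. C1-C7 rises to a double bond. C7-N2 drops to a single bond. Both levels are run on one set of geometries, from B3LYP-D3(BJ)/def2-SVP; the energies are electronic, in the gas phase; a reaction energy is the difference between the reactant and the product, each at its lowest located minimum. This step's reaction energy reads 1.1 kcal/mol at M06-2X/def2-TZVP and 2.3 kcal/mol at ωB97M-V/def2-TZVP: a shift of +1.2 kcal/mol. Within the class, over 71 counted steps, the same change of level shifts the reaction energy by +1.1 kcal/mol in the median, by +0.7 kcal/mol to +1.4 kcal/mol in eight of ten; this step, one of those counted, lies inside that span. Given a further step of the class, add 1.1 kcal/mol to its reaction energy at M06-2X/def2-TZVP to estimate the one at ωB97M-V/def2-TZVP, usually to within 0.4 kcal/mol, that span's farthest reach from its median; the margin is on the shift between the two levels alone, not on how accurate either level is. For this step the rule yields 1.1 kcal/mol plus 1.1 kcal/mol, that is 2.2 kcal/mol; the calculation at ωB97M-V/def2-TZVP has 2.3 kcal/mol, 0.1 kcal/mol away, inside the margin.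

How often such an estimate holds was counted on some computed cases of the class; for further cases it may hold less often.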